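Which groups sit on the reacting atoms of `CC(C)[C@@H:2]([CH:3]=[CH2:6])[O:4][C:1](C)=[NH:5]>>CC(C)/[CH:2]=[CH:3]/[CH2:6][NH:5][C:1](C)=[O:4]`? C2 bears an isopropyl group and one hydrogen, and it is bonded to O4 and to C3. C3 and C6 make up a vinyl group, with C6 as its methylene end. C1 bears a methyl group, is single-bonded to O4 and double-bonded to N5, and N5 carries one hydrogen.

What has to change? N5-C6 forms and O4-C2 breaks. As drawn, C1-O4 rises to a double bond and N5-C1 drops to a single bond, while C2-C3 rises to a double bond and C3-C6 drops to a single bond. As drawn, from left to right, this step is a [3,3]-sigmatropic rearrangement of an allylic imidate to an amide (the Overman type).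

What should that cost, and what should it pay? The forecaster reasoned that a carbon-oxygen double bond replacing a carbon-nitrogen double bond should make the step downhill. It expected the amide to be stabilised more strongly than the imidate. It also expected the new disubstituted alkene to add stabilisation over the terminal vinyl group. For the climb, the forecaster assumed a concerted shift through a chair transition state. It reasoned that partial positive character at C2 should lower the barrier relative to a primary case. It thought the branched alkyl group would stabilise that character.

Before any figure can mean anything, one has to know which barrier is meant. What follows is electronic energy at ωB97M-V/def2-TZVP on geometries from B3LYP-D3(BJ)/def2-SVP in the gas phase, with each barrier counted from the reactant at its lowest located minimum, wherever nothing else is named. How high, then, is this saddle point? The calculation gives a 39.8 kcal/mol barrier in electronic energy above the reactant at its lowest located minimum at ωB97M-V/def2-TZVP//B3LYP-D3(BJ)/def2-SVP in the gas phase. On the height of the climb, the blind forecast of 28.0 kcal/mol for the barrier in electronic energy above the reactant at its lowest located minimum at ωB97M-V/def2-TZVP//B3LYP-D3(BJ)/def2-SVP in the gas phase proved 11.8 kcal/mol too low.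

Is that one figure safe to quote alone? Keep the geometries and change only the level. On the geometries optimised at B3LYP-D3(BJ)/def2-SVP, the saddle point's and those of the minima on both sides, the barrier in electronic energy above the reactant at its lowest located minimum in the gas phase comes to 34.7 kcal/mol at B3LYP-D3(BJ)/def2-SVP, 33.5 kcal/mol at B3LYP-D3(BJ)/def2-TZVP, 41.3 kcal/mol at ωB97X-D/def2-SVP, 40.2 kcal/mol at ωB97X-D/def2-TZVP and 39.8 kcal/mol at ωB97M-V/def2-TZVP. What does each step away from the level that made the geometries amount to? Going from B3LYP-D3(BJ)/def2-SVP to B3LYP-D3(BJ)/def2-TZVP//B3LYP-D3(BJ)/def2-SVP, in electronic energy in the gas phase, lowers the barrier, counted from the reactant at its lowest located minimum, by 1.2 kcal/mol. Likewise, going from B3LYP-D3(BJ)/def2-SVP to ωB97X-D/def2-SVP//B3LYP-D3(BJ)/def2-SVP, in electronic energy in the gas phase, raises the barrier, counted from the reactant at its lowest located minimum, by 6.6 kcal/mol. With the wider basis, going from B3LYP-D3(BJ)/def2-SVP to ωB97X-D/def2-TZVP//B3LYP-D3(BJ)/def2-SVP, in electronic energy in the gas phase, raises the barrier, counted from the reactant at its lowest located minimum, by 5.5 kcal/mol.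

Once a continuum surrounds the molecule, what remains of the gas-phase figure? The barrier, counted from the reactant at its lowest located minimum, falls by 2.3 kcal/mol on the way from the gas phase into a conductor-like polarizable continuum model of acetonitrile, at B3LYP-D3(BJ)/def2-SVP, in electronic energy. Then the second model: the barrier, counted from the reactant at its lowest located minimum, falls by 2.3 kcal/mol on the way from the gas phase into the SMD (solvation model based on density) continuum model of acetonitrile, at B3LYP-D3(BJ)/def2-SVP, in electronic energy. Next, a different medium: the barrier, counted from the reactant at its lowest located minimum, falls by 1.2 kcal/mol on the way from the gas phase into a conductor-like polarizable continuum model of toluene, at B3LYP-D3(BJ)/def2-SVP, in electronic energy. Last, the barrier, counted from the reactant at its lowest located minimum, falls by 1.1 kcal/mol on the way from the gas phase into the SMD (solvation model based on density) continuum model of toluene, at B3LYP-D3(BJ)/def2-SVP, in electronic energy.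

Where does the step lead? The path closes with a -25.5 kcal/mol reaction energy in electronic energy between the minima at the two ends of the path at B3LYP-D3(BJ)/def2-SVP in the gas phase. The calculation also reports a -22.6 kcal/mol reaction energy in electronic energy between the minima at the two ends of the path at ωB97M-V/def2-TZVP//B3LYP-D3(BJ)/def2-SVP in the gas phase. A further figure is a -15.6 kcal/mol reaction energy in electronic energy between the reactant and the product, each at its lowest located minimum at ωB97M-V/def2-TZVP//B3LYP-D3(BJ)/def2-SVP in the gas phase. The blind forecast of -18.0 kcal/mol for the reaction energy in electronic energy between the reactant and the product, each at its lowest located minimum at ωB97M-V/def2-TZVP//B3LYP-D3(BJ)/def2-SVP in the gas phase proved 2.4 kcal/mol too low.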